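`[CH:4]#[N+:5][O-:2].COc1ccc(/[N:9]=[CH:8]/C)cc1`

Both reactions take the same partner, `COc1ccc(/[N:9]=[CH:8]/C)cc1`, and both build the same kind of ring. Its N9 and C8 are the two atoms that get new neighbours: C4-N9 forms, O2-C8 forms, and a five-membered ring closes with N5 between C4 and O2. I start with the hydrogen member: `[CH:4]#[N+:5][O-:2].COc1ccc(/[N:9]=[CH:8]/C)cc1>>COc1ccc([N:9]2[CH:4]=[N:5][O:2][C@@H:8]2C)cc1`. Then comes the bromo member, drawn the same way: `Br[C:4]#[N+:5][O-:2].COc1ccc(/[N:9]=[CH:8]/C)cc1>>COc1ccc([N:9]2[C:4](Br)=[N:5][O:2][C@@H:8]2C)cc1`.

The one thing changed is the group on C4: a hydrogen in `[CH:4]#[N+:5][O-:2]`, a bromine in `[O-:2][N+:5]#[C:4]Br`. That group is attached directly to an atom that gains a bond, right at the reacting centre and out of reach of nothing that matters here. Three questions come with that swap. What happens to the barrier? Does the bond at C4 look any different at the transition state? And where does each reaction end up?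

A word on the energies: unless the sentence names something else, read every energy as electronic energy at ωB97M-V/def2-TZVP on geometries from B3LYP-D3(BJ)/def2-SVP in the gas phase and every barrier as measured from the separated molecules. Now the barrier. From the hydrogen member to the bromo member the barrier in electronic energy above the separated molecules at ωB97M-V/def2-TZVP//B3LYP-D3(BJ)/def2-SVP in the gas phase goes down by 4.4 kcal/mol, from 11.2 kcal/mol to 6.8 kcal/mol.

On to the transition states, one member at a time. Bond lengths are what I can picture, and the bromo group stands on C4, the atom that joins N9. The hydrogen member shows lengths of 1.99 Å for C4-N9 and 2.52 Å for O2-C8 at the transition state of the hydrogen member. The bromo member shows lengths of 2.04 Å for C4-N9 and 2.50 Å for O2-C8 at the transition state of the bromo member. Side by side, C4-N9 at the transition state of the bromo member, 2.04 Å, is longer than that bond at the transition state of the hydrogen member, 1.99 Å.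

What about O2-C8, and how far has each new bond travelled? For anything said about bond change, the bond orders are of Wiberg's kind, in the IAO basis, at B3LYP-D3(BJ)/def2-SVP. On those counts, the two members are about the same in the O2-C8 distance, the share of its change in bond order that C4-N9 has made and the share of its change in bond order that O2-C8 has made, all at the transition state. Placed along the path, the transition state is early in both members.

Where does each reaction end? The reaction energy in electronic energy between the separate, relaxed molecules of the two sides at ωB97M-V/def2-TZVP//B3LYP-D3(BJ)/def2-SVP in the gas phase for the hydrogen member, -43.9 kcal/mol, is higher than that for the bromo member, -52.0 kcal/mol. One last look, for a reader who likes to see a second method: the barrier in electronic energy above the separated molecules at B3LYP-D3(BJ)/def2-SVP in the gas phase for the bromo member, 2.7 kcal/mol, is lower than that for the hydrogen member, 7.7 kcal/mol.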